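In `CC(=O)c1ccc([C:7](=[O:5])[N:6](C)[SiH3:2])cc1>>CC(=O)c1ccc(/[C:7]([O:5][SiH3:2])=[N:6]\C)cc1`, the reacting nitrogen N6 bears a methyl group and a silyl group with Si2 as its silicon, and it is bonded to the carbonyl carbon C7, which bears the doubly bonded oxygen O5 and a benzene ring. As drawn, from left to right, this step is a 1,3-shift of a silyl group from nitrogen to oxygen.

The molecule on the left is an amide whose nitrogen carries no hydrogen. Its benzene ring holds this amide carbonyl at one position and an acetyl group at the position para to it. Si2 bears three hydrogens and no carbon substituent. O5 is bonded to C7 alone in this molecule. The molecule on the right is a silyl imidate. Here O5 bridges C7 and Si2, and N6 has two partners, C7 and the methyl carbon. On the product side the Si2-O5 bond is new, and the Si2-N6 bond is gone. The N6-C7 bond rises to a double bond, and C7-O5 drops to a single bond. Neither molecule carries a formal charge.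

Electronic energies in the gas phase are used throughout; the two levels differ in how the energy is computed, not in the structures: the geometries are those of B3LYP-D3(BJ)/def2-SVP; a reaction energy is the difference between the reactant and the product, each at its lowest located minimum. The reaction energy of this step is 3.6 kcal/mol at B3LYP/def2-SVP, 4.7 kcal/mol at B3LYP-D3(BJ)/def2-SVP: a shift of +1.1 kcal/mol. Over 198 counted steps of this class, the shift has a median of +1.9 kcal/mol, eight of ten from +1.0 kcal/mol to +3.6 kcal/mol; this step, one of those counted, lies inside that span. As to a further step of the class, add 1.9 kcal/mol to its reaction energy at B3LYP/def2-SVP to estimate the one at B3LYP-D3(BJ)/def2-SVP, give or take 1.7 kcal/mol, that span's farthest reach from its median; the margin tells how well the one level can stand in for the other in this class, not how accurate either is. For this step the rule yields 3.6 kcal/mol plus 1.9 kcal/mol, that is 5.5 kcal/mol, where B3LYP-D3(BJ)/def2-SVP gives 4.7 kcal/mol; the two values lie 0.8 kcal/mol apart, inside the margin.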